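In `C[CH:9]=[CH2:1].N#C[CH2:6][NH2:7]>>[H]/[N:7]=[CH:6]\C#N.C[CH2:9][CH3:1]`, C9-H6 and C1-H7 have to be made, while H6-C6 and H7-N7 have to be broken. In this step two carbon-hydrogen bonds form, a carbon-hydrogen bond breaks, a hydrogen-nitrogen bond breaks, a carbon-nitrogen single bond becomes a double bond and a carbon-carbon double bond becomes a single bond; the steps of its class, steps that start from two molecules, taken from a public data set and computed anew, all share this pattern of bonds between the same elements. For the class it counts which bonds change and which of them share an atom, nothing else in the molecules; no member has more than 10 non-hydrogen atoms. One molecule is propene, `[CH2:1]=[CH:9]C`: C9 is its inner alkene carbon, carrying the methyl group and one hydrogen, and C1 is its methylene end, carrying two hydrogens. The other molecule is aminoacetonitrile, `N#C[CH2:6][NH2:7]`. C6 is its methylene carbon, carrying the cyano group, the nitrogen N7 and two hydrogens, one of which is H6. N7 is the amino nitrogen and carries two hydrogens, one of which is H7. Both moving hydrogens cross from one molecule to the other: H6 passes from C6 to C9, and H7 passes from N7 to C1. At the saddle point the reacting atoms form a ring of six atoms: C9, C1, H7, N7, C6 and H6. The products are the imine `[H]/[N:7]=[CH:6]\C#N` and propane, `C[CH2:9][CH3:1]`. In the imine, the new double bond C6-N7 joins a C6 bearing one hydrogen and the cyano group to an N7 bearing one hydrogen, drawn on the same side as the cyano group. In propane, C9 now bears two hydrogens and the methyl group, and C1 bears three hydrogens. Counted from the separated molecules: electronic energies, gas phase, geometries from B3LYP-D3(BJ)/def2-SVP throughout. Between B3LYP-D3(BJ)/def2-SVP and ωB97M-V/def2-TZVP this step's barrier moves by +11.6 kcal/mol: from 33.4 kcal/mol to 45.0 kcal/mol. Eight of ten of the 62 steps of its class computed alike show a move between +9.3 kcal/mol and +12.2 kcal/mol, with a median of +10.6 kcal/mol: this step lies inside that span. The barrier at ωB97M-V/def2-TZVP of a next step computed alike is estimated by its barrier at B3LYP-D3(BJ)/def2-SVP with the class's median added, give or take 1.6 kcal/mol: the sum lay that near in eight of ten or more of the steps counted. Taken as it is, this step's barrier at B3LYP-D3(BJ)/def2-SVP misses the one at ωB97M-V/def2-TZVP by 11.6 kcal/mol; once the median is added the distance is 1.0 kcal/mol (the sum: 44.0 kcal/mol): within the allowance. This step is itself among the 62 steps counted.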